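The bonds to be made and broken are named by the labels of the reaction as drawn, `COC[C:7](=[CH2:2])[N-:3][N+:6]#[C:9]C>>COC[C:7]1=[N:3][N:6]=[C:9](C)[CH2:2]1`. As drawn, from left to right, this step is a 1,5-electrocyclisation of an N-vinyl nitrile imine.

The reactant `[CH2:2]=[C:7](COC)[N-:3][N+:6]#[C:9]C` is an open chain of five reacting atoms. The methylene end C2 is doubly bonded to C7, C7 is singly bonded to N3, N3 is singly bonded to N6, and N6 is triply bonded to C9. N3 carries a formal negative charge and N6 a formal positive charge, and the molecule as a whole is neutral. Outside the reacting chain, C7 bears a methoxymethyl group and C9 bears a methyl group. C2 bears two hydrogens, and neither nitrogen bears a hydrogen or any other substituent.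

The two ends of the chain, C2 and C9, are the atoms that have to be joined. C9-C2 forms, and it is the one new bond between atoms that are unconnected in the reactant. No connection between neighbouring atoms of the chain is lost, and no hydrogen moves; the remaining changes are changes of bond order. N3-C7 rises to a double bond. C7-C2 drops to a single bond. C9-N6 passes from the triple bond of the reactant to a double bond. N3-N6 is drawn as a single bond on both sides.

The product `COC[C:7]1=[N:3][N:6]=[C:9](C)[CH2:2]1` is a neutral five-membered ring of three carbons and two nitrogens, carrying no formal charges, with the methoxymethyl group on C7, the methyl group on C9, and C2 as a ring methylene between them.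

Gas phase, electronic energies, barriers from the reactant at its lowest located minimum; the geometries come from B3LYP-D3(BJ)/def2-SVP. The barrier of this step: 17.4 kcal/mol at B3LYP-D3(BJ)/def2-SVP; 16.0 kcal/mol at B3LYP-D3(BJ)/def2-TZVP; the move, -1.4 kcal/mol. Of its class 100 steps are computed alike: for them that move has a median of -1.2 kcal/mol, and eight of ten lie between -1.5 kcal/mol and -0.8 kcal/mol: this step lies inside that span. For a next step of this class computed alike: add the class's median to the barrier at B3LYP-D3(BJ)/def2-SVP and allow for 0.4 kcal/mol: in eight of ten or more of these steps the sum lay that near the barrier at B3LYP-D3(BJ)/def2-TZVP. For this step too the sum came within the allowance: 16.2 kcal/mol, 0.2 kcal/mol from its barrier at B3LYP-D3(BJ)/def2-TZVP; taken as it is, the barrier at B3LYP-D3(BJ)/def2-SVP misses that at B3LYP-D3(BJ)/def2-TZVP by 1.4 kcal/mol; this step is itself among the 100 steps counted.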